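`FC(F)(F)/[CH:2]=[CH:3]/[CH:6]=[CH2:7].Brc1ccc(C[CH:8]=[O:9])cc1`

Begin with the ring in which the bonds change: at the saddle point the reacting atoms C2, C3, C6, C7, C8 and O9 form a ring of six atoms, and the reaction as drawn is `FC(F)(F)/[CH:2]=[CH:3]/[CH:6]=[CH2:7].Brc1ccc(C[CH:8]=[O:9])cc1>>FC(F)(F)[C@@H:2]1[CH:3]=[CH:6][CH2:7][C@@H:8](Cc2ccc(Br)cc2)[O:9]1`.

Read the drawing with me. C2 carries the trifluoromethyl group, C7 is the methylene end of the chain, C8 is the aldehyde carbon and O9 is its oxygen. Which bonds are new? Two bonds form, C7-C8 and C2-O9. C3-C2 drops to a single bond, C7-C6 drops to a single bond, C8-O9 drops to a single bond, and C6-C3 rises to a double bond. As drawn, from left to right, this step is a hetero-Diels-Alder reaction of a diene with a heterodienophile. The saddle point in this calculation is the exo one.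

Where was it found? The saddle point and the minima on both sides were optimised at B3LYP-D3(BJ)/def2-SVP, and every other level here is a single point on those structures. That leaves you two open questions. How high is the barrier at each level? And how far does each number stand from the one at the geometry's own level? The setting, unless another is named: electronic energy, B3LYP-D3(BJ)/def2-SVP, the gas phase, with a barrier measured from the separated molecules.

Your starting point is a barrier of 18.7 kcal/mol in electronic energy above the separated molecules at B3LYP-D3(BJ)/def2-SVP in the gas phase. With the second basis set you meet a barrier of 24.1 kcal/mol in electronic energy above the separated molecules at B3LYP-D3(BJ)/def2-TZVP//B3LYP-D3(BJ)/def2-SVP in the gas phase. Next on your list stands a barrier of 21.0 kcal/mol in electronic energy above the separated molecules at PBE0-D3(BJ)/def2-TZVP//B3LYP-D3(BJ)/def2-SVP in the gas phase. Then comes a barrier of 25.2 kcal/mol in electronic energy above the separated molecules at ωB97M-V/def2-TZVP//B3LYP-D3(BJ)/def2-SVP in the gas phase. The last pair of levels shares one functional and differs in basis set. The pair opens with a barrier of 22.1 kcal/mol in electronic energy above the separated molecules at ωB97X-D/def2-SVP//B3LYP-D3(BJ)/def2-SVP in the gas phase. It closes with a barrier of 26.8 kcal/mol in electronic energy above the separated molecules at ωB97X-D/def2-TZVP//B3LYP-D3(BJ)/def2-SVP in the gas phase.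

What about the two sides of the step? Take the levels in the same order. Here your first entry is a -29.6 kcal/mol reaction energy in electronic energy between the separate, relaxed molecules of the two sides at B3LYP-D3(BJ)/def2-SVP in the gas phase. The second basis set yields a -20.8 kcal/mol reaction energy in electronic energy between the separate, relaxed molecules of the two sides at B3LYP-D3(BJ)/def2-TZVP//B3LYP-D3(BJ)/def2-SVP in the gas phase. After that you meet a -31.0 kcal/mol reaction energy in electronic energy between the separate, relaxed molecules of the two sides at PBE0-D3(BJ)/def2-TZVP//B3LYP-D3(BJ)/def2-SVP in the gas phase. Then comes a -29.6 kcal/mol reaction energy in electronic energy between the separate, relaxed molecules of the two sides at ωB97M-V/def2-TZVP//B3LYP-D3(BJ)/def2-SVP in the gas phase. The closing pair of levels gives a -35.4 kcal/mol reaction energy in electronic energy between the separate, relaxed molecules of the two sides at ωB97X-D/def2-SVP//B3LYP-D3(BJ)/def2-SVP in the gas phase and a -27.6 kcal/mol reaction energy in electronic energy between the separate, relaxed molecules of the two sides at ωB97X-D/def2-TZVP//B3LYP-D3(BJ)/def2-SVP in the gas phase.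

Now set each barrier against the geometry's own level, in the order you have just used. Going from B3LYP-D3(BJ)/def2-SVP to B3LYP-D3(BJ)/def2-TZVP//B3LYP-D3(BJ)/def2-SVP, in electronic energy in the gas phase, raises the barrier, counted from the separated molecules, by 5.4 kcal/mol. Next, going from B3LYP-D3(BJ)/def2-SVP to PBE0-D3(BJ)/def2-TZVP//B3LYP-D3(BJ)/def2-SVP, in electronic energy in the gas phase, raises the barrier, counted from the separated molecules, by 2.3 kcal/mol. Then, going from B3LYP-D3(BJ)/def2-SVP to ωB97M-V/def2-TZVP//B3LYP-D3(BJ)/def2-SVP, in electronic energy in the gas phase, raises the barrier, counted from the separated molecules, by 6.5 kcal/mol. Within the closing pair, going from B3LYP-D3(BJ)/def2-SVP to ωB97X-D/def2-SVP//B3LYP-D3(BJ)/def2-SVP, in electronic energy in the gas phase, raises the barrier, counted from the separated molecules, by 3.4 kcal/mol. Going from B3LYP-D3(BJ)/def2-SVP to ωB97X-D/def2-TZVP//B3LYP-D3(BJ)/def2-SVP, in electronic energy in the gas phase, raises the barrier, counted from the separated molecules, by 8.1 kcal/mol.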